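The question is how high the barrier is and what the transition state looks like for the step `C[B:2](C)[C@@H:8]1[CH:1]=[CH:6][C:4](c2cccc(F)c2)=[CH:7]1>>C[B:2](C)[C@H:1]1[CH:8]=[CH:7][C:4](c2cccc(F)c2)=[CH:6]1`.

On seeing the structures, the forecaster reasoned that the empty p orbital on boron could interact with the diene of the ring at the transition state. It pictured boron bridged between C1 and C8 and stabilised by that contact. The forecaster argued that such a bridge should be comfortable because C1 and C8 would stay joined by a ring bond. The forecaster inferred that the shift should be intrinsically fast, and it guessed a barrier on those grounds. The forecaster judged that the fluorophenyl group on C4 should hardly distinguish the two sides, and it reasoned that the step should be thermoneutral. The forecaster concluded that the transition state should be central, with boron equidistant from C1 and C8. It expected both bonds to boron to stretch beyond a normal boron-carbon single bond, to one shared length at the bridged transition state.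

Now the drawing. In the reactant, B2 carries two methyl groups and sits on C8, a member of the five-membered ring of C8, C1, C6, C4 and C7. The fluorophenyl group stands on C4, and C8 and C1 are neighbours in the ring. B2-C1 forms and B2-C8 breaks, while C8-C7 and C6-C4 rise to a double bond and C1-C6 and C4-C7 drop to a single bond.

As drawn, from left to right, this step is a [1,5]-sigmatropic shift of a boryl group around a cyclopentadiene ring.

The two sides of this step are mirror images of one molecule, which a drawing without stereo marks does not show: the step is degenerate.

Where do the two bonds to boron stand? The path starts with B2-C8 measuring 1.62 Å at the reactant end of the path, and it ends with B2-C1 measuring 1.62 Å at the product end of the path. At the saddle point the optimised structure has B2-C1 measuring 1.79 Å at the transition state. The forecast of 2.10 Å for B2-C1 is 0.31 Å longer than the calculated value. For the bond that breaks, the calculation has B2-C8 measuring 1.80 Å. The forecast of 2.10 Å for B2-C8 is 0.30 Å longer than the calculated value.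

How far has the bonding changed at that point? The charges are IAO charges and the bond orders are of Wiberg's kind, in the IAO basis, at B3LYP-D3(BJ)/def2-SVP. The two bonds to boron carry a bond order of 0.52 for B2-C1 at the transition state and a bond order of 0.52 for B2-C8. Inside the ring, the saddle point has a bond order of 1.30 for C8-C7 and a bond order of 1.30 for C1-C6. The other pair of ring bonds shows a bond order of 1.39 for C6-C4 and a bond order of 1.39 for C4-C7.

The charges come next. The path opens with B2 with a charge of 0.34 e at the reactant end of the path, and the saddle point has B2 with a charge of 0.29 e at the transition state. The carbon that gives up boron opens with C8 with a charge of -0.23 e at the reactant end of the path, and the saddle point has C8 with a charge of -0.19 e at the transition state. The carbon that receives boron opens with C1 with a charge of -0.14 e at the reactant end of the path, and the saddle point has C1 with a charge of -0.19 e at the transition state.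

What, then, is the position of the transition state on the path? B2-C1 stands at 54% of its change in bond order, and B2-C8 stands at 47% of its change in bond order. On average the two forming and breaking bonds stand at 50% of their change in bond order. The blind forecast that the transition state would be central holds: this is a central transition state.

What remains is the height of the step. The level is ωB97M-V/def2-TZVP//B3LYP-D3(BJ)/def2-SVP in the gas phase and the energies are given in electronic energy, unless something else is named; a barrier is counted from the reactant at its lowest located minimum. The two ends of the path come with a reaction energy of 0.0 kcal/mol in electronic energy between the separate, relaxed molecules of the two sides at ωB97M-V/def2-TZVP//B3LYP-D3(BJ)/def2-SVP in the gas phase. The climb to the saddle point comes out as a 4.1 kcal/mol barrier in electronic energy above the reactant at its lowest located minimum at ωB97M-V/def2-TZVP//B3LYP-D3(BJ)/def2-SVP in the gas phase. The blind forecast of 11.0 kcal/mol for the barrier in electronic energy above the reactant at its lowest located minimum at ωB97M-V/def2-TZVP//B3LYP-D3(BJ)/def2-SVP in the gas phase lies 6.9 kcal/mol over the calculated value.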